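`Cl[B-:8](Cl)([CH2:4][CH:5]=[CH2:1])[N+:9](C1CCC1)=[CH2:6]`

Two bonds define this case, C1-C6 and C4-B8, in the reaction `Cl[B-:8](Cl)([CH2:4][CH:5]=[CH2:1])[N+:9](C1CCC1)=[CH2:6]>>Cl[B:8](Cl)[N:9](C1CCC1)[CH2:6][CH2:1][CH:5]=[CH2:4]`. C1-C6 forms and C4-B8 breaks. As drawn, from left to right, this step is a transfer of the allyl group from boron to the imine carbon within the adduct of an allylborane with an imine, over a ring of six, giving an aminoborane. On the left, B8 carries two chlorines, N9 and the allyl group through C4, and it bears the formal negative charge. N9 bears the formal positive charge, carries a cyclobutyl group and is doubly bound to the methylene carbon C6. C1 is the terminal carbon of the allyl group. In the drawing, C1-C5 drops to a single bond, C5-C4 rises to a double bond and N9-C6 drops to a single bond.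

Several questions stay open. How long are C1-C6 and C4-B8 at the saddle point, and how far has each bond travelled there? Do the bond changes run in one stage? How high is the barrier, and where does the step end?

The calculation locates a saddle point with a single imaginary frequency of 485i cm-1, and there the reacting atoms form a ring of six in a boat arrangement. The optimised structure has C1-C6 at 2.06 Å and C4-B8 at 1.93 Å at the transition state. The breaking bond starts with C4-B8 at 1.63 Å at the reactant end of the path, and the forming bond ends with C1-C6 at 1.54 Å at the product end of the path.

To follow the progress of each bond, note that by bond order is meant the Wiberg bond order in the IAO basis, by charge the IAO charge, at B3LYP-D3(BJ)/def2-SVP. The saddle point has a bond order of 0.48 for C1-C6 at the transition state and a bond order of 0.56 for C4-B8. C1-C6 has covered 49% of the way to its product bond order, and C4-B8 has covered 39% of the way to its product bond order. The two forming and breaking bonds have made 44% of their change in bond order on average, with a synchronicity of 0.89 at the transition state. Within the allyl fragment, the structure has a bond order of 1.37 for C5-C4 at the transition state and a bond order of 1.43 for C1-C5. Around N9, it has a bond order of 1.34 for N9-C6 and a bond order of 0.98 for B8-N9.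

Where between reactant and product does this structure lie? This is a central transition state, and along the path the bonds change in one stage.

What remains is the energy. Unless something else is named, an energy here is an electronic energy at PBE0-D3(BJ)/def2-SVP on geometries from B3LYP-D3(BJ)/def2-SVP in the gas phase and a barrier is counted from the minimum at the reactant end of the path. The step requires a barrier of 12.1 kcal/mol at PBE0-D3(BJ)/def2-SVP//B3LYP-D3(BJ)/def2-SVP in the gas phase, in electronic energy, above the minimum at the reactant end of the path. The path concludes with a -22.6 kcal/mol reaction energy at PBE0-D3(BJ)/def2-SVP//B3LYP-D3(BJ)/def2-SVP in the gas phase, in electronic energy, between the minima at the two ends of the path.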